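Take the drawing `c1([nH]nc(c1)-c1c(nc(NC(=O)c2ccccc2)s1)C)C([NH:8][CH:9]C)=O.[CH2:3]=[CH:2]C#N>>c1(sc(NC(=O)c2ccccc2)nc1C)-c1n[nH]c(C([NH:8][C@@H:9](C)[CH2:3][CH:2]C#N)=O)c1`. The forecaster thought at once of a fairly nucleophilic radical at C9. The lone pair on N8 should donate into the singly occupied orbital at C9, and the methyl group should add to that donation. That donation should raise the upper orbital of the radical. The cyano group was expected to lower the acceptor orbital of the alkene and to polarize it, so the polar match between the partners should be good. The forecaster reasoned that C3 would be open to attack, and that the new carbon-carbon sigma bond would form at the expense of a weaker pi bond. The step should be clearly exothermic. These points should give an early transition state with a long forming bond. The forecaster judged that C9-C3 at that transition state should be on the long side.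

The barrier was thought to have two parts. The forecaster argued that delocalization in the radical would cost some driving force, and that the secondary centre would add a little hindrance. It concluded that a real electronic barrier would remain. The forecaster pictured the two partners as a floppy pair held by dispersion and perhaps by a contact between the amide hydrogen and the cyano group. Soft modes should vanish at the tighter transition state, and that loss should add to the free energy barrier.

As drawn, the step is an addition of a carbon radical to an alkene with an acceptor group. In the drawn product C3 is bonded to C9, and C2 carries the radical beside the cyano group. C9-C3 is the bond that forms.

The origin of the energies and structures is OrbMol v2, which is a neural network potential. Gas-phase free energy (298 K and 1 atm, low modes treated after Grimme) is meant, measured from the two partners' complex.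

Now the height of the step. The step has an 11.9 kcal/mol barrier. The blind guess of 7.5 kcal/mol for the barrier turned out 4.4 kcal/mol too low. The same step comes with a reaction energy of -13.5 kcal/mol, between the two end minima. One arrangement and conformer of the partners was followed, and a lower one may exist.

Next, the bonds around the reacting carbons. The alkene of the acrylonitrile has C3-C2 at 1.33 Å at the start of the path, C3-C2 at 1.36 Å in the transition state and C3-C2 at 1.49 Å at the product end of the path. On the substrate side, the link to the amide nitrogen has N8-C9 at 1.37 Å at the start of the path, N8-C9 at 1.38 Å in the transition state and N8-C9 at 1.45 Å at the end of the path.

Last comes the new bond itself. The drawn product has a C9-C3 length of 1.55 Å at the product end of the path. The forming bond has a C9-C3 length of 2.26 Å in the transition state. The forecast of 2.32 Å for C9-C3 turned out 0.06 Å too long. The potential was fitted to ωB97M-V in def2-TZVPD.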